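Start with me at the reactant end of the path, where you have two separate molecules and every bond stands as drawn. Here is the step: `[CH2:7]=[O+:8][O-:6].O=C1CC[CH:2]=[C:5]1Br>>O=C1CC[C@@H:2]2[CH2:7][O:8][O:6][C@:5]12Br`. As drawn, from left to right, this step is a 1,3-dipolar cycloaddition of a carbonyl oxide to an alkene.

Take the left partner. It is a chain of three heavy atoms. C7 is a methylene carbon, doubly bonded to O8, and O8 carries the positive charge. At the other end of the chain sits O6 with the negative charge. Now the right partner, which is a five-membered ring with a ketone group in it. The ring double bond joins C2 and C5. C5 bears the bromine and is bonded to the ketone carbon, and C2 bears one hydrogen.

Now read across the arrow. Two new bonds form, C7-C2 and O6-C5. C7-O8 drops to a single bond, and C2-C5 drops to a single bond. The oxygen atoms O6 and O8 stay joined to each other, the bromine stays on C5, and the ketone group stays as it is. The product carries a second five-membered ring beside the first one.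

To follow the path you need two conventions. For the energies, barriers are counted from the complex of the two partners; unless something else is named they are given in electronic energy, in the gas phase, at B3LYP-D3(BJ)/def2-SVP. Bond orders are Wiberg bond orders in the IAO basis and charges are IAO charges.

Keep your eye on two pairs of atoms, C7 with C2 and O6 with C5. At 26% of the stretch of the path in which the bonds change the electronic energy at B3LYP-D3(BJ)/def2-SVP in the gas phase is 5.1 kcal/mol above the complex of the two partners, with C7-C2 at 2.42 Å (bond order 0.19), O6-C5 at 2.56 Å (0.10).

Where does the transition state lie? The transition state lies at 31% of the stretch of the path in which the bonds change.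

How high is it? The calculation gives a barrier in electronic energy above the complex of the two partners at B3LYP-D3(BJ)/def2-SVP in the gas phase that comes to 5.2 kcal/mol. Beside it stands a barrier in electronic energy above the complex of the two partners at ωB97M-V/def2-TZVP//B3LYP-D3(BJ)/def2-SVP in the gas phase that comes to 7.5 kcal/mol.

How far have the two new bonds come at that saddle point, on average? The two forming bonds have made 18% of their change in bond order at the transition state, on average: by that measure (under 40% early, over 60% late) it is early; where it lies on the way, in per cent of the stretch, is another measure. Its shape is endo: the rest of the ring that holds C2 and C5 points to the side of O8, the dipole's middle atom.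

Do C7-C2 and O6-C5 change together, or one after the other? Along the path O6-C5 lags behind C7-C2. C7-C2 reaches half of its change at 45% of the stretch of the path in which the bonds change, and O6-C5 reaches half of its change at 68% of that stretch. The path runs in one stage.

Now turn back to the same two pairs of atoms, C7 with C2 and O6 with C5. At 76% of the stretch of the path in which the bonds change the electronic energy at B3LYP-D3(BJ)/def2-SVP in the gas phase is 22.8 kcal/mol below the complex of the two partners, with C7-C2 at 1.57 Å (bond order 0.93), O6-C5 at 1.94 Å (0.62). The point at 76% of that stretch is not the path's end: its energy stands 26.9 kcal/mol above the minimum at the product end of the path. The step as a whole has a -49.7 kcal/mol reaction energy in electronic energy between the minima at the two ends of the path at B3LYP-D3(BJ)/def2-SVP in the gas phase.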